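The forecaster could see the drawn structures and the list of bonds that change, and it could see no number of the calculation. Nothing in front of it said how high the barrier lay or how long any bond was at the saddle point. On the left of the arrow stand the substrate and the pyridone, and on the right their two products: `c1cc(CSc2c(c(nc(SC)n2)NCc2ncccc2)[C@@]([O-:1])([NH2+:7]CCC)OC)ccc1.[nH:5]1cccc[c:10]1=[O:2]>>[C@@]([OH:1])(c1c(nc(SC)nc1NCc1ncccc1)SCc1ccccc1)(OC)[NH:7]CCC.c1c[c:10]([OH:2])[n:5]cc1`.

What changes between the two sides? O1-H5 and H7-O2 form, while N7-H7 and N5-H5 break. In the substrate O1 carries the formal negative charge and N7 the formal positive charge. In kind, the step is a proton relay via 2-pyridone which converts a zwitterionic tetrahedral adduct into the neutral one.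

How high should the barrier be? The forecaster reasoned that nothing screened the separated charges of the substrate. It expected that neutralizing them would release a great deal of energy even after paying for the less favoured tautomer of the pyridone. The forecaster expected a barrier dominated by the proton motions and largely offset by zero-point loss in the stretching modes of those protons.

And where should the two protons stand at the saddle point? The forecaster argued that the alkoxide oxygen O1 was the strongest driving force. It expected H5 to move first and to sit mostly on O1 in the transition structure. It reasoned that this would give the pyridone ring pyridonate character and make O2 much more basic. The forecaster concluded that O2 would then pull H7 from N7. It pictured H7 in flight at the transition state between N7 and O2.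

What does the calculation say? A neural network potential named OrbMol v2 provided both geometries and energies. For what follows, values are gas-phase free energy (low modes treated after Grimme, at 298 K and 1 atm), measured from the minimum at the start of the path, if nothing else is said; in that minimum the molecules lie together as one complex. This step has a -0.9 kcal/mol reaction energy between the minima at either end, where the products lie together as one complex. At this level and between these minima, the step releases less energy than the forecaster expected. The computation finds a 2.2 kcal/mol barrier. The blind guess of 3.0 kcal/mol for the barrier lay 0.8 kcal/mol too high. The path was followed from a single initial conformer.

Where does H5 stand? The reactant has an N5-H5 length of 1.05 Å at the reactant end, and the transition state has an N5-H5 distance of 1.35 Å at the saddle. The Wiberg bond orders were computed with GFN2-xTB. On this proton the saddle point carries an N5-H5 bond order of 0.36 at the saddle point beside an O1-H5 bond order of 0.50. The product has O1-H5 at 0.99 Å in the path's last minimum, and the transition state has O1-H5 measuring 1.15 Å at the saddle point. The guess of 1.10 Å for O1-H5 proved 0.05 Å too short.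

The other proton is H7. The reactant has an N7-H7 separation of 1.04 Å in the path's first minimum, and the transition state has N7-H7 at 1.10 Å at the transition state. N5-H5 at the saddle, 1.35 Å, is longer than N7-H7, 1.10 Å. At this proton the saddle point carries an N7-H7 bond order of 0.70 in the transition structure beside an H7-O2 bond order of 0.19. The ring of the pyridone carries an O2-C10 bond order of 1.39. At O2 the product has H7-O2 at 1.00 Å at the path's product end, and the transition state has H7-O2 measuring 1.50 Å at the saddle point. The forecast of 1.30 Å for H7-O2 turned out 0.20 Å too short. The potential mimics ωB97M-V/def2-TZVPD. To agree with DFT on like steps, the energy of the saddle point was lowered by three tenths of a kcal/mol.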